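How high is the barrier in `COC(=O)[c:1]1[n:6][cH:9][cH:5][n:3][n:7]1.C1[CH:11]=[CH:4]1>>COC(=O)[C@@:1]12[N:6]=[CH:9][C@@H:5]([N:3]=[N:7]1)[C@H:4]1C[C@@H:11]21`, and what does the transition state look like once the path reaches it?

The forecaster thought that the ester group on C1 and the ring nitrogens N6 and N7 beside it would make C1 the most electrophilic carbon of the ring. Let us pause on that thought and read the drawing with care.

As drawn, from left to right, this step is a Diels-Alder reaction of an azine with an alkene.

Partner A is `COC(=O)[c:1]1[n:6][cH:9][cH:5][n:3][n:7]1`, which bears C1, N3, C5, N6, N7 and C9, and partner B is `[CH:4]1=[CH:11]C1`, which bears C4 and C11.

Stay with the drawing for a moment, because everything that can be said without a computer starts there. The six-membered ring of partner A carries the ester group on C1, and C1 and C5 lie opposite each other in that ring. Partner B is a three-membered ring, and its double bond joins C4 and C11. Two bonds form, C1-C11 and C5-C4, and they tie the two alkene carbons to those two opposite ring atoms. N7-N3 rises to a double bond, and N6-C9 rises to a double bond as well. The ring bonds C1-N7, C1-N6, N3-C5 and C9-C5 each drop to a single bond, and C11-C4 drops to a single bond too.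

Now follow the forecaster from that first thought. The forecaster reasoned that C1-C11 would be the shorter of the two forming bonds at the saddle point. C5-C4 was expected to be the longer one. The forecaster judged that the difference should stay moderate, since it expected the double bond of partner B to be only weakly polarized.

The forecaster expected a low barrier. It reasoned that the ester-bearing ring of partner A would offer a low-lying empty orbital. That orbital should interact well with the high-lying filled orbital of the alkene. The carbons of partner B should also give energy back as they rehybridize toward the product. The forecaster expected the step to release a great deal of energy, since two pi bonds would give way to two new single bonds. It concluded that the saddle point should come early, with both forming bonds still long.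

That is all that came from the structures alone. Now we open the calculation and take one question at a time, starting with the geometry.

The optimised saddle point has C1-C11 measuring 2.29 Å at the transition state.

The forecast of 2.22 Å for C1-C11 is 0.07 Å shorter than the calculated value and counts as a hit.

The second forming bond comes next, with C5-C4 measuring 2.22 Å.

The forecast of 2.40 Å for C5-C4 is 0.18 Å longer than the calculated value.

C5-C4 at the transition state, 2.22 Å, is shorter than C1-C11, 2.29 Å. The forecaster's guess that C1-C11 would be the shorter forming bond does not hold. For scale, the finished adduct has C1-C11 measuring 1.54 Å at the product end of the path and C5-C4 measuring 1.55 Å.

Next comes the climb itself, and for that we need to agree on how energies are counted. Energies are given in electronic energy at ωB97M-V/def2-TZVP//B3LYP-D3(BJ)/def2-SVP in the gas phase, unless something else is named, and a barrier is counted from the complex of the two partners. The calculation arrives at a barrier in electronic energy above the complex of the two partners at ωB97M-V/def2-TZVP//B3LYP-D3(BJ)/def2-SVP in the gas phase that comes to 13.9 kcal/mol.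

The blind forecast of 16.0 kcal/mol for the barrier in electronic energy above the complex of the two partners at ωB97M-V/def2-TZVP//B3LYP-D3(BJ)/def2-SVP in the gas phase lies 2.1 kcal/mol over the calculated value.

The path as a whole comes to a -39.5 kcal/mol reaction energy in electronic energy between the minima at the two ends of the path at ωB97M-V/def2-TZVP//B3LYP-D3(BJ)/def2-SVP in the gas phase.

What does each partner pay to reach its transition-state shape? The electronic distortion energy of partner B at B3LYP-D3(BJ)/def2-SVP in the gas phase, 7.4 kcal/mol, is smaller than that of partner A, 14.5 kcal/mol. Against that cost stands an electronic interaction energy of -16.6 kcal/mol between the two distorted partners at the transition state at B3LYP-D3(BJ)/def2-SVP in the gas phase.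

Turning to the frontier orbitals of the two partners, the gap from the HOMO of partner A to the LUMO of partner B at B3LYP-D3(BJ)/def2-SVP, 6.8 eV, is larger than the gap from the HOMO of partner B to the LUMO of partner A at B3LYP-D3(BJ)/def2-SVP, 4.5 eV.

Now the electrons, and here too a word on the terms is needed. Charges are IAO charges and bond orders are Wiberg bond orders in the IAO basis, at B3LYP-D3(BJ)/def2-SVP. Between the two molecules, partner A has taken up 0.10 e of charge at the transition state, and partner B has given up 0.10 e of charge at the transition state.

Look next at the bonds that the drawing told us to watch. Partner A shows N7-N3 with a bond order of 1.56 at the transition state and N6-C9 with a bond order of 1.61. Around C1 it shows C1-N7 with a bond order of 1.27 and C1-N6 with a bond order of 1.26. Around C5 it shows N3-C5 with a bond order of 1.30 and C9-C5 with a bond order of 1.22. Partner B shows C11-C4 with a bond order of 1.55.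

That leaves your second question, the look of the transition state, and the two new bonds answer it. The bond order of C1-C11 at the transition state, 0.26, and that of C5-C4, 0.31, are about the same. C1-C11 stands at 27% of its change in bond order at the transition state, and C5-C4 stands at 32% of its change in bond order. At the transition state, C5-C4 and C1-C11 are about equally far along. The two forming bonds have made 30% of their change in bond order on average at the transition state.

The blind forecast that the transition state would be early holds: the saddle point is early.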